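Let us put the two partners on the board, `Clc1cccc([C:7]#[N+:3][O-:2])c1` and `C[C:8]#[C:4]Br`, and begin with what sits where. On the aryl partner, C7 carries a chlorophenyl ring and a triple bond to N3, and N3 carries O2, with the formal plus on N3 and the formal minus on O2. On the other partner, a triple bond joins C8 and C4. C8 carries a methyl group and C4 carries a bromine atom. Each partner offers two ends: C7 and O2 on one side, C8 and C4 on the other. That leaves two ways of pairing them.

Here is one of them: `Clc1cccc([C:7]#[N+:3][O-:2])c1.C[C:8]#[C:4]Br>>C[c:8]1[o:2][n:3][c:7](-c2cccc(Cl)c2)[c:4]1Br`. C7-C4 forms and O2-C8 forms, and the bromine stays on the ring carbon beside the aryl-bearing carbon, in `Cc1onc(-c2cccc(Cl)c2)c1Br`. We call this the bromo-bearing carbon at carbon path. Here is the other: `Clc1cccc([C:7]#[N+:3][O-:2])c1.C[C:8]#[C:4]Br>>C[c:8]1[c:7](-c2cccc(Cl)c2)[n:3][o:2][c:4]1Br`. C7-C8 forms and O2-C4 forms, and the bromine stays on the ring carbon beside O2, in `C[c:8]1[c:7](-c2cccc(Cl)c2)[n:3][o:2][c:4]1Br`. We call this the bromo-bearing carbon at oxygen path. Each product is a five-membered ring of C7, N3, O2, C8 and C4, and the two differ in where the methyl group and the bromine stand.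

So how would we choose from the drawing alone? The forecaster reasoned that C7 would be electron-poor and that O2 would be electron-rich. It reasoned that the bromine should leave C4 relatively electron-poor and that the largest occupied-orbital coefficient should sit on C8. The forecaster expected that C7 would seek C8 and that O2 would go to C4. It judged that the bias from one halogen and one methyl group should be weak. The forecaster expected that the bromo-bearing carbon at oxygen path would have the lower barrier, with the two transition states lying close.

Here the level is ωB97M-V/def2-TZVP//B3LYP-D3(BJ)/def2-SVP in the gas phase, energies are told in electronic energy and a barrier is measured from the separated molecules, save where something else is named. The blind forecast that the bromo-bearing carbon at oxygen path would have the lower barrier does not hold: the barrier in electronic energy above the separated molecules at ωB97M-V/def2-TZVP//B3LYP-D3(BJ)/def2-SVP in the gas phase on the bromo-bearing carbon at oxygen path, 17.8 kcal/mol, is higher than that on the bromo-bearing carbon at carbon path, 15.5 kcal/mol. As for the margin, the blind forecast of 1.5 kcal/mol for the gap by which the bromo-bearing carbon at oxygen path would lie below the other, both barriers taken in electronic energy above the separated molecules at ωB97M-V/def2-TZVP//B3LYP-D3(BJ)/def2-SVP in the gas phase, came out 3.8 kcal/mol too large.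

Now we go back to the board and follow each path to its saddle point, where the reacting atoms form a ring of five atoms. The bond orders are of Wiberg's kind, in the IAO basis and the charges are IAO charges, at B3LYP-D3(BJ)/def2-SVP. The optimised structure has lengths of 2.28 Å for C7-C4 and 2.31 Å for O2-C8 at the transition state of the bromo-bearing carbon at carbon path. C7-C4 and O2-C8 are about equally far along at the transition state of the bromo-bearing carbon at carbon path. The rival saddle point shows lengths of 2.27 Å for C7-C8 and 2.30 Å for O2-C4 at the transition state of the bromo-bearing carbon at oxygen path. C7-C8 and O2-C4 are about equally far along at the transition state of the bromo-bearing carbon at oxygen path. And where do these saddle points stand along their paths? The transition state is early in both paths.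

Now the two barriers side by side. The barrier in electronic energy above the separated molecules at ωB97M-V/def2-TZVP//B3LYP-D3(BJ)/def2-SVP in the gas phase of the bromo-bearing carbon at oxygen path lies 2.3 kcal/mol above that of the bromo-bearing carbon at carbon path. In the calculation, the bromo-bearing carbon at carbon path is favoured over the bromo-bearing carbon at oxygen path, of the paths computed.

What sets the two saddle points apart? We begin with the two atoms of the aryl partner that make the new bonds. The two paths are about the same in the charge on C7 and the charge on O2, all at the transition state. Our attention moves across to the two alkyne carbons. The calculation sets out C4 with a charge of -0.24 e at the transition state of the bromo-bearing carbon at carbon path, beside C8 with a charge of 0.02 e. In the other orientation the same two atoms appear as C4 with a charge of -0.17 e at the transition state of the bromo-bearing carbon at oxygen path and C8 with a charge of -0.07 e.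

The two ring products come next, each written out on the board above. The reaction energy in electronic energy between the separate, relaxed molecules of the two sides at ωB97M-V/def2-TZVP//B3LYP-D3(BJ)/def2-SVP in the gas phase on the bromo-bearing carbon at carbon path, -87.9 kcal/mol, is lower than that on the bromo-bearing carbon at oxygen path, -85.5 kcal/mol.

One last pair of barriers belongs on the board. The barrier in electronic energy above the separated molecules at B3LYP-D3(BJ)/def2-SVP in the gas phase on the bromo-bearing carbon at oxygen path, 14.4 kcal/mol, is higher than that on the bromo-bearing carbon at carbon path, 11.6 kcal/mol.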